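How high is the barrier for this palladium step in our series? I will get there by way of the drawing. Here is the step: `[Pd:3]<-1(<-[P:5](C)(C)C)([c:2]2ccccc2OCc2nnc(o2)-c2c(c3ccccc3s2)Cl)(<-[CH2:1]=[CH:6]1C(=O)OC)[Br:4]>>[Pd:3]<-1<-2([C@@H:6]([CH2:1][c:2]32[cH]1cccc3OCc1oc(nn1)-c1c(Cl)c2ccccc2s1)C(OC)=O)([Br:4])<-[P:5](C)(C)C`

The neural network potential OrbMol v2 supplied both energies and geometries. Start with what sits on the metal. Pd3 carries an aryl ring through C2, and the carbon beside C2 bears an ether oxygen. From that oxygen a methylene leads to an oxadiazole ring, and the oxadiazole carries a chlorobenzothiophene at its far carbon. The ligands of Pd3 at the start include trimethylphosphine and bromide. The last partner on Pd3 is a methyl acrylate unit, held side-on through its alkene carbons: C1 is the methylene end, and C6 carries the methyl ester. What happens here is an insertion of an alkene into a bond between palladium and an aryl carbon. In the drawing C2-C1 forms while Pd3-C1 breaks, Pd3-C2 loosens and C6-C1 drops from a double to a single bond. The ether, the oxadiazole and the chlorobenzothiophene come along as a tail, with their bonds intact, and C6 keeps its ester and ends up bonded to Pd3. This is one step of the cycle, from a complex taken as already formed.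

The drawing leaves some questions open. How are the ligands arranged around the metal? At the start C2 stands across Pd3 from Br4, at the end C6 from P5; forms with the ligands rearranged were not computed. How does the alkene lie when the step begins? At the start the alkene already lies in the plane of the other ligands, and the cost of turning it from an upright form is not counted. What becomes of the aryl ring on the metal once C1 has joined it? At the end the ring that moved is held side-on by Pd3, through C2 and a neighbouring carbon, drawn as two arrows.

Now the walk itself. How far does C1 have to travel to meet C2? C2-C1 is 2.68 Å at the outset, 1.97 Å at the top and 1.52 Å at the finish. Does Pd3 keep its grip on C2 on the way up? At the outset Pd3-C2 is 2.03 Å, at the top 2.11 Å. And when does the metal let go of C1? Pd3-C1 runs from 2.38 Å at the outset to 2.36 Å at the top and to 2.72 Å at the finish. What happens to the alkene link itself? C6-C1 is 1.35 Å at the outset, 1.42 Å at the top and 1.52 Å at the finish. How does the new metal contact at C6 settle? Pd3-C6 goes from 2.13 Å at the top to 2.07 Å at the finish. And what do the other ligands do meanwhile? Pd3-P5 goes from 2.28 Å through 2.32 Å at the top to 2.40 Å. Pd3-Br4 is 2.52 Å at the outset, 2.47 Å at the top and 2.44 Å at the finish.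

OrbMol v2 aims to copy ωB97M-V/def2-TZVPD; a small network trained at that level on similar steps corrected its electronic energies. That brings me back to your question. The measure is gas-phase electronic energy, from the starting form, where nothing else is named. The step has a barrier that comes to 10.1 kcal/mol in electronic energy. A single initial conformer underlies the barrier. The same top carries a free energy barrier of 10.1 kcal/mol at 298 K and one atmosphere (low modes after Grimme). Thermal terms were taken from the potential without the correction. Counted from the start, the final form is 10.6 kcal/mol lower in electronic energy. The final form faces a barrier of 20.7 kcal/mol in electronic energy for the way back. In free energy at 298 K, end minus start is -9.6 kcal/mol.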